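Student: How high is the barrier of this rearrangement, and which of the numbers I see quoted for it is the barrier?

Start with the structure, `c1ccc(C/[CH:8]=[CH:5]\[CH2:2][O:1][CH:6]=[CH2:9])cc1`. O1 links the methylene carbon C2 to the vinyl unit made of C6 and C9, and neither vinyl carbon bears anything but hydrogen. On the other side C2 is joined to the cis double bond between C5 and C8, and C8 carries a benzyl group. To reach `c1ccc(C[C@H:8]([CH2:9][CH:6]=[O:1])[CH:5]=[CH2:2])cc1`, C9-C8 forms and O1-C2 breaks. C6-O1 rises to a double bond, as does C2-C5. C9-C6 drops to a single bond, as does C5-C8. The reacting atoms form a ring of six atoms at the transition state, and on this path its shape is a boat.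

From the structures alone, the forecaster reasoned that no group on the vinyl ether would help the shift along. It thought that the benzyl group on C8 would offer no conjugation to the reacting atoms. The forecaster assumed a usual value for the unsubstituted chair, and it expected the boat to cost a further amount on top of that. For the reaction energy, the forecaster argued that the new carbonyl group should pull the product down. It expected the terminal alkene of the product to temper that gain slightly.

Now a convention is needed: unless something else is named, an energy here is an electronic energy at ωB97M-V/def2-TZVP on geometries from B3LYP-D3(BJ)/def2-SVP in the gas phase, and a barrier is counted from the reactant at its lowest located minimum. For this saddle point the calculation finds a 39.0 kcal/mol barrier in electronic energy above the reactant at its lowest located minimum at ωB97M-V/def2-TZVP//B3LYP-D3(BJ)/def2-SVP in the gas phase. The blind forecast of 33.0 kcal/mol for the barrier in electronic energy above the reactant at its lowest located minimum at ωB97M-V/def2-TZVP//B3LYP-D3(BJ)/def2-SVP in the gas phase was 6.0 kcal/mol too low. Across the whole step comes a -17.3 kcal/mol reaction energy in electronic energy between the separate, relaxed molecules of the two sides at ωB97M-V/def2-TZVP//B3LYP-D3(BJ)/def2-SVP in the gas phase. On that energy, the blind forecast of -18.0 kcal/mol for the reaction energy in electronic energy between the separate, relaxed molecules of the two sides at ωB97M-V/def2-TZVP//B3LYP-D3(BJ)/def2-SVP in the gas phase was 0.7 kcal/mol too low, which counts as a hit.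

The starting point of the count can be changed. Taken from the other starting point, the same saddle point shows a 38.2 kcal/mol barrier in electronic energy above the minimum at the reactant end of the path at ωB97M-V/def2-TZVP//B3LYP-D3(BJ)/def2-SVP in the gas phase.

The level can be changed too, on the same geometries: the barrier in electronic energy above the reactant at its lowest located minimum in the gas phase, always with the saddle point and the minima on both sides as optimised at B3LYP-D3(BJ)/def2-SVP, comes to 33.4 kcal/mol at B3LYP-D3(BJ)/def2-SVP, 34.8 kcal/mol at B3LYP/6-31G(d), 31.7 kcal/mol at B3LYP-D3(BJ)/6-31G(d) and 39.0 kcal/mol at ωB97M-V/def2-TZVP. Against the geometry's own level, going from B3LYP-D3(BJ)/def2-SVP to B3LYP/6-31G(d)//B3LYP-D3(BJ)/def2-SVP, in electronic energy in the gas phase, raises the barrier, counted from the reactant at its lowest located minimum, by 1.4 kcal/mol. Likewise, going from B3LYP-D3(BJ)/def2-SVP to B3LYP-D3(BJ)/6-31G(d)//B3LYP-D3(BJ)/def2-SVP, in electronic energy in the gas phase, lowers the barrier, counted from the reactant at its lowest located minimum, by 1.7 kcal/mol.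

The surroundings come at the end. For acetonitrile, going from the gas phase to a conductor-like polarizable continuum model of acetonitrile at B3LYP-D3(BJ)/def2-SVP, in electronic energy, lowers the barrier, counted from the reactant at its lowest located minimum, by 1.7 kcal/mol, and going from the gas phase to the SMD (solvation model based on density) continuum model of acetonitrile at B3LYP-D3(BJ)/def2-SVP, in electronic energy, lowers the barrier, counted from the reactant at its lowest located minimum, by 1.3 kcal/mol. For toluene, going from the gas phase to a conductor-like polarizable continuum model of toluene at B3LYP-D3(BJ)/def2-SVP, in electronic energy, moves the barrier, counted from the reactant at its lowest located minimum, by 0.9 kcal/mol, which counts as about the same, and going from the gas phase to the SMD (solvation model based on density) continuum model of toluene at B3LYP-D3(BJ)/def2-SVP, in electronic energy, moves the barrier, counted from the reactant at its lowest located minimum, by 0.7 kcal/mol, which counts as about the same.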